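I start from the drawing: `CC[CH:2]=[N+:6]=[N-:9].C[C:5](C)=[N:1]CC#N>>CC[C@@H:2]1[N:6]=[N:9][N:1](CC#N)[C:5]1(C)C`. C2 carries an ethyl group and one hydrogen, and it is bonded to N6, the central nitrogen of the diazo unit. N9 is the terminal nitrogen. C5 carries two methyl groups. N1 is double-bonded to C5 and carries the cyanomethyl group. On the product side, C2-C5 is a new bond and N9-N1 is a new bond. C2-N6 drops to a single bond. C5-N1 drops to a single bond. I count the ring in the product: C2, N6, N9, N1 and C5, five atoms.

The step drawn here, read from left to right, is a 1,3-dipolar cycloaddition of a diazo compound to an imine.

I take the saddle point and the minima on both sides as optimised at B3LYP-D3(BJ)/def2-SVP. Every other level I use is a single point on those structures. Two questions are open. How high is the saddle point at the level of the optimisation? How large is the shift at each other level?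

I need an energy now. Unless something else is named, an energy here is an electronic energy at B3LYP-D3(BJ)/def2-SVP in the gas phase, and a barrier is counted from the separated molecules. For the saddle point, the calculation gives a barrier in electronic energy above the separated molecules at B3LYP-D3(BJ)/def2-SVP in the gas phase that comes to 11.7 kcal/mol. For the whole step, I have a reaction energy in electronic energy between the separate, relaxed molecules of the two sides at B3LYP-D3(BJ)/def2-SVP in the gas phase that comes to -26.6 kcal/mol.

I take B3LYP/def2-SVP next. What does it make of this saddle point? I get a barrier in electronic energy above the separated molecules at B3LYP/def2-SVP//B3LYP-D3(BJ)/def2-SVP in the gas phase that comes to 22.2 kcal/mol. I note the shift: going from B3LYP-D3(BJ)/def2-SVP to B3LYP/def2-SVP//B3LYP-D3(BJ)/def2-SVP, in electronic energy in the gas phase, raises the barrier, counted from the separated molecules, by 10.5 kcal/mol. The whole step comes to a reaction energy in electronic energy between the separate, relaxed molecules of the two sides at B3LYP/def2-SVP//B3LYP-D3(BJ)/def2-SVP in the gas phase that comes to -17.8 kcal/mol.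

Then I turn to M06-2X/6-311+G(d,p). I ask the same two things. The saddle point has a barrier in electronic energy above the separated molecules at M06-2X/6-311+G(d,p)//B3LYP-D3(BJ)/def2-SVP in the gas phase that comes to 14.7 kcal/mol. I write down the shift too: going from B3LYP-D3(BJ)/def2-SVP to M06-2X/6-311+G(d,p)//B3LYP-D3(BJ)/def2-SVP, in electronic energy in the gas phase, raises the barrier, counted from the separated molecules, by 3.0 kcal/mol. For the whole step, I now have a reaction energy in electronic energy between the separate, relaxed molecules of the two sides at M06-2X/6-311+G(d,p)//B3LYP-D3(BJ)/def2-SVP in the gas phase that comes to -28.2 kcal/mol.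

One level remains, ωB97M-V/def2-TZVP. How high is the saddle point here? The calculation has a barrier in electronic energy above the separated molecules at ωB97M-V/def2-TZVP//B3LYP-D3(BJ)/def2-SVP in the gas phase that comes to 15.9 kcal/mol. For the whole step, I read a reaction energy in electronic energy between the separate, relaxed molecules of the two sides at ωB97M-V/def2-TZVP//B3LYP-D3(BJ)/def2-SVP in the gas phase that comes to -28.9 kcal/mol. The last shift I record: going from B3LYP-D3(BJ)/def2-SVP to ωB97M-V/def2-TZVP//B3LYP-D3(BJ)/def2-SVP, in electronic energy in the gas phase, raises the barrier, counted from the separated molecules, by 4.2 kcal/mol.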